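How high is the barrier to turning the amide group in each of these two molecules? Begin with the drawings, reading each one outward from the nitrogen. The first is `[C@@H:2]1(COc2ccc(OC)cc2)c2sccc2C[CH2:1][N:3]1[C:4](=[O:6])[c:5]1sc(cc1)Cl`, molecule A, where N3 belongs to a six-membered ring fused to a thiophene, and C4 carries O6 and a second thiophene ring, attached at C5 and bearing chlorine. The second is `COc1ccc(cc1OC)-c1cc(c2c([CH2:10][N:11]([CH2:9]CS2)[C:8]([CH:12]2CC2)=[O:7])c1)OC`, molecule B, where N11 belongs to a seven-membered ring fused to a benzene ring and holding a sulfur atom, and C8 carries O7 and a cyclopropane ring, attached at C12. In each the step is a turn around the carbon-nitrogen bond of a tertiary amide. Alike in both are the carbonyl carbon bonded to the ring nitrogen and the two ring carbons on that nitrogen, each of which can stand on the oxygen side or on the far side of the amide. The source of both energies and geometries is a neural network potential, OrbMol v2. The differences at the moving part are these. In molecule A, C1 is a methylene carbon, whereas C2 carries a hydrogen, a bond to the fused thiophene, and a methylene linked through oxygen to a methoxy-bearing benzene ring. In molecule B, C9 and C10 are both methylene carbons; C10 is bonded to the benzene ring, and C9 leads through a further methylene to the sulfur. On the carbonyl side, molecule A has an aromatic ring at C4, and molecule B has a saturated ring at C8. Counting starts at the starting form, in gas-phase electronic energy. The calculation answers the opening question with a barrier of 12.0 kcal/mol for molecule A and a barrier of 18.1 kcal/mol for molecule B. One starting conformer of each molecule was followed. The path of molecule A comes first. C1 and C2 of molecule A trade places: C1 is on the side of O6 in the form it leaves, C2 in the form it reaches. In the form it leaves C4-N3 of molecule A is 1.38 Å, at the saddle point 1.43 Å, in the form it reaches 1.37 Å. A turn about C4-C5 of molecule A comes with the motion. The end of molecule A lies 2.3 kcal/mol above the start. The potential imitates ωB97M-V/def2-TZVPD. The second path is best followed through its two methylene carbons on the nitrogen. In the form it leaves C9 of molecule B stands on the side of O7, and in the form it reaches C10 does. The torsion angle O7-C8-N11-C9 of molecule B is about -5° in the form it leaves, 72° at the saddle and about 175° in the form it reaches. The dihedral angle O7-C8-N11-C10 of molecule B reads -65° in the transition state, against about -160° in the form it leaves and about 10° in the form it reaches. At the transition state both groups on N11 of molecule B lean toward O7, one on each face of the carbonyl plane. In the form it leaves C8-N11 of molecule B is 1.37 Å, at the transition state 1.44 Å, in the form it reaches 1.37 Å. The angle sum at N11 of molecule B goes from 356° in the form it leaves to about 345° in the transition state and to 358° in the form it reaches. C8-C12 of molecule B moves from 1.49 Å through 1.48 Å at the saddle to 1.49 Å. At the saddle point C8-O7 of molecule B comes to 1.21 Å; it is 1.22 Å in the form it leaves and 1.22 Å in the form it reaches. The end minus the start of molecule B comes to 0.9 kcal/mol, and the two count as level. Each molecule has a single computed transition state here, and more may exist. With both paths laid out, the comparison can now be made. Molecule B has the higher barrier, 6.1 kcal/mol above that of molecule A. The drawings list what separates the pair: a chlorine-bearing thiophene against a cyclopropane on the carbonyl carbon, and a six-membered against a seven-membered ring around the nitrogen. These are different molecules, so a gap in barrier need not come from the axis alone.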